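Look at what the two paths have in common, because that is most of the picture. Both start from the same pair of molecules, the azide `C=CC[N:9]=[N+:3]=[N-:4]` and the bromoalkyne `C[C:1]#[C:2]Br`. In the azide, N9 carries the allyl chain, N3 is the central nitrogen and N4 is the terminal one. In the alkyne, C1 carries the methyl group and C2 carries the bromine. What has to happen? Each end of the azide takes one alkyne carbon, and each product is a ring of five atoms, three nitrogens and two carbons. Two bonds form, and no bond is lost on either path. The allyl chain stands unchanged in both products.

So where is the fork? It lies in which carbon meets which nitrogen, and the names of the paths tell you just that. Take the bromo-bearing carbon at terminal nitrogen path. Here N4-C2 forms and N9-C1 forms, and the product is `C=CC[n:9]1[n:3][n:4][c:2](Br)[c:1]1C`, with the methyl group on the carbon joined to N9. With labels, that reaction runs `C=CC[N:9]=[N+:3]=[N-:4].C[C:1]#[C:2]Br>>C=CC[n:9]1[n:3][n:4][c:2](Br)[c:1]1C`. Now take the bromo-bearing carbon at substituted nitrogen path. Here N9-C2 forms and N4-C1 forms, and the product is `C=CC[n:9]1[n:3][n:4][c:1](C)[c:2]1Br`, with the bromine on the carbon joined to N9. With labels, it runs `C=CC[N:9]=[N+:3]=[N-:4].C[C:1]#[C:2]Br>>C=CC[n:9]1[n:3][n:4][c:1](C)[c:2]1Br`.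

You have the same five atoms and two ways of pairing them, and that leaves some questions open. Where on the way to the ring does each transition state lie? Does one new bond run ahead of the other? How high is each barrier, and can the two be told apart?

A word on terms at this point: the charges are IAO charges and the bond orders are of Wiberg's kind, in the IAO basis, at B3LYP-D3(BJ)/def2-SVP. Where do the saddle points lie? In the calculation, the transition state is early in both paths. And the two new bonds on each path? At the transition state of the bromo-bearing carbon at terminal nitrogen path, N4-C2 and N9-C1 are about equally far along. The other path gives the same kind of answer: at the transition state of the bromo-bearing carbon at substituted nitrogen path, N9-C2 and N4-C1 are about equally far along.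

Now the energies. Unless something else is named, an energy here is an electronic energy at ωB97M-V/def2-TZVP on geometries from B3LYP-D3(BJ)/def2-SVP in the gas phase, and a barrier is counted from the separated molecules. How high are the two barriers? The calculation finds that the barrier in electronic energy above the separated molecules at ωB97M-V/def2-TZVP//B3LYP-D3(BJ)/def2-SVP in the gas phase on the bromo-bearing carbon at substituted nitrogen path, 20.2 kcal/mol, and that on the bromo-bearing carbon at terminal nitrogen path, 20.6 kcal/mol, are about the same. How wide is the gap? The barrier in electronic energy above the separated molecules at ωB97M-V/def2-TZVP//B3LYP-D3(BJ)/def2-SVP in the gas phase of the bromo-bearing carbon at terminal nitrogen path and that of the bromo-bearing carbon at substituted nitrogen path lie 0.4 kcal/mol apart, which counts as about the same. As for a verdict, the bromo-bearing carbon at substituted nitrogen path and the bromo-bearing carbon at terminal nitrogen path lie too close to name a winner.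

What can you still set side by side at the two saddle points? The two paths are about the same in the mean share of their change in bond order that the two forming bonds have made, the charge on N9 and the synchronicity, all at the transition state. That leaves the charges on N4 and on the two alkyne carbons. Start with the pairing in which C2 meets N4. The optimised structure carries a charge of -0.15 e on N4 at the transition state of the bromo-bearing carbon at terminal nitrogen path, a charge of -0.22 e on C2 and a charge of -0.01 e on C1. Now swap the pairing, with C2 meeting N9 and C1 meeting N4. This optimised structure carries a charge of -0.17 e on N4 at the transition state of the bromo-bearing carbon at substituted nitrogen path, a charge of -0.19 e on C2 and a charge of -0.05 e on C1. Go through the two lists atom by atom, and keep your eye on C1 and C2.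

What about the other end of each path, the two finished rings? Here the reaction energy in electronic energy between the separate, relaxed molecules of the two sides at ωB97M-V/def2-TZVP//B3LYP-D3(BJ)/def2-SVP in the gas phase on the bromo-bearing carbon at substituted nitrogen path, -77.4 kcal/mol, is higher than that on the bromo-bearing carbon at terminal nitrogen path, -78.9 kcal/mol. One more look at the two saddle points, this time at the level used for the geometries: the barrier in electronic energy above the separated molecules at B3LYP-D3(BJ)/def2-SVP in the gas phase on the bromo-bearing carbon at substituted nitrogen path, 14.3 kcal/mol, and that on the bromo-bearing carbon at terminal nitrogen path, 15.1 kcal/mol, are about the same.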